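Read as drawn, `[CH:2]#[N+:3][S-:1].CO/[CH:5]=[CH:9]/C=O>>CO[C@H:5]1[CH:2]=[N:3][S:1][C@@H:9]1C=O` puts a methoxy group on C5 and a formyl group on C9, the two carbons of the alkene. In the other reactant, C2 carries one hydrogen and is joined to N3, which bears a positive formal charge, and N3 is joined to S1, which bears a negative one. Two bonds form, C2-C5 and S1-C9. C5-C9 drops to a single bond, and C2-N3 is drawn triple on the left and double on the right. The product is drawn as a five-membered ring with the methoxy group and the formyl group on neighbouring carbons.

The step drawn here, read from left to right, is a 1,3-dipolar cycloaddition of a nitrile sulfide to an alkene.

How high is the barrier of this step? One saddle point can carry several numbers, all correct, so two further questions stand behind the first. Which kind of energy does a quoted number belong to, and from which starting point is it counted?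

What follows is electronic energy at ωB97M-V/def2-TZVP on geometries from B3LYP-D3(BJ)/def2-SVP in the gas phase wherever nothing else is named, with each barrier counted from the separated molecules. The calculation assigns the step a barrier in electronic energy above the separated molecules at ωB97M-V/def2-TZVP//B3LYP-D3(BJ)/def2-SVP in the gas phase that comes to 11.7 kcal/mol. That bare number is the foot of a ladder of energies. Next comes a barrier in electronic energy with zero-point energy above the separated molecules at ωB97M-V/def2-TZVP//B3LYP-D3(BJ)/def2-SVP in the gas phase that comes to 12.9 kcal/mol. The rung above it holds a barrier in enthalpy above the separated molecules at ωB97M-V/def2-TZVP//B3LYP-D3(BJ)/def2-SVP in the gas phase that comes to 12.1 kcal/mol.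

The activation quantity that enters the rate constant of transition state theory is the difference between the transition state and the starting state, with the thermal and entropy terms counted in both. This kind of energy brings a barrier in free energy (harmonic, 1 atm) above the separated molecules at ωB97M-V/def2-TZVP//B3LYP-D3(BJ)/def2-SVP in the gas phase that comes to 23.9 kcal/mol. Two settings remain open inside it: the handling of the low modes and the standard state. The low modes come up with a barrier in free energy (low modes after Grimme, 1 atm) above the separated molecules at ωB97M-V/def2-TZVP//B3LYP-D3(BJ)/def2-SVP in the gas phase that comes to 24.3 kcal/mol. The standard state comes up with a barrier in free energy (harmonic, 1 M) above the separated molecules at ωB97M-V/def2-TZVP//B3LYP-D3(BJ)/def2-SVP in the gas phase that comes to 22.0 kcal/mol. Both settings at once yield a barrier in free energy (low modes after Grimme, 1 M) above the separated molecules at ωB97M-V/def2-TZVP//B3LYP-D3(BJ)/def2-SVP in the gas phase that comes to 22.4 kcal/mol.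

All of these start from molecules at infinite separation. What happens when the count starts from the complex that the two reactants form? That zero brings a barrier in electronic energy above the complex of the two partners at ωB97M-V/def2-TZVP//B3LYP-D3(BJ)/def2-SVP in the gas phase that comes to 18.1 kcal/mol. For free energy, the same zero carries a barrier in free energy (harmonic, 1 M) above the complex of the two partners at ωB97M-V/def2-TZVP//B3LYP-D3(BJ)/def2-SVP in the gas phase that comes to 19.6 kcal/mol.

How far apart do the two zeros lie? Counted from the complex of the two partners the barrier in electronic energy at B3LYP-D3(BJ)/def2-SVP in the gas phase is 9.5 kcal/mol higher than counted from the separated molecules. One caution: in a basis of this size each partner borrows the other's basis functions once the two are close, which lowers the complex and the transition state by a few kcal/mol against the separated molecules (basis-set superposition).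

Where does the step lead? The step has a reaction energy in electronic energy between the minima at the two ends of the path at B3LYP-D3(BJ)/def2-SVP in the gas phase that comes to -24.1 kcal/mol. The path ends with a reaction energy in electronic energy between the minima at the two ends of the path at ωB97M-V/def2-TZVP//B3LYP-D3(BJ)/def2-SVP in the gas phase that comes to -35.3 kcal/mol.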